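`C[S@:5]([CH2:9][CH3:1])=[N:6]S(=O)(=O)c1ccccc1F`

Notes on this one, starting at the sulfur. S5 carries three groups as drawn: a methyl group, an ethyl group attached through C9, and N6, joined by a double bond. S5 is drawn with a configuration: it is a stereocentre. On the ethyl side, C9 is the methylene carbon bound to S5, and C1 is the terminal methyl carbon, with H1 as one of its three hydrogens. N6 has one other substituent, a sulfonyl group, whose sulfur holds two oxygens and a benzene ring; that ring has a fluorine on the carbon next to the one bound to the sulfonyl sulfur. No formal charges appear anywhere in the drawing.

The reaction, with labels on the reacting atoms: `C[S@:5]([CH2:9][CH3:1])=[N:6]S(=O)(=O)c1ccccc1F>>[CH2:1]=[CH2:9].C[S:5][NH:6]S(=O)(=O)c1ccccc1F`.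

As drawn, from left to right, this step is a syn elimination of a sulfilimine over five centres, the nitrogen taking the beta hydrogen, giving an alkene and a sulfenamide.

One molecule goes in and two come out. H1-C1 breaks and H1-N6 forms, handing H1 from carbon to nitrogen. C9-S5 breaks, and that separates the two-carbon unit from the sulfur fragment. C1-C9 rises to a double bond. The sulfur-nitrogen bond is drawn double on the left and single on the right. New in the products: ethene, with C1 and C9 each bearing two hydrogens, and a sulfenamide, in which S5 bears the methyl group and N6, while N6 bears S5, the former H1 and the sulfonyl group. S5 has no drawn configuration there.

In this class one molecule passes through the saddle point; level, geometries and harmonic frequencies: B3LYP-D3(BJ)/def2-SVP; an ideal gas, 298.15 K, 1 atm; barriers count from the reactant at its lowest located minimum.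

Zero-point energy, thermal enthalpy and entropy all change on the way up; the first two changes, and minus the temperature times the third, make the electronic barrier a free energy of activation.

A barrier of 21.0 kcal/mol in free energy stands beside this step's electronic barrier of 25.0 kcal/mol: the correction is -4.0 kcal/mol.

One molecule keeps its translation and nearly all its rotation: the entropy term alone comes to -0.2 kcal/mol.

The corrections of 95 counted steps of the class have a median of -3.6 kcal/mol; four fifths lie from -4.2 kcal/mol to -3.1 kcal/mol; the step told here lies inside that range.

Once 3.6 kcal/mol was taken off, the electronic barrier came within the margin, 0.6 kcal/mol, of the barrier in free energy in at least four of five counted steps; estimate a further step likewise.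

On this step the rule predicts 21.4 kcal/mol, the calculation finds 21.0 kcal/mol, 0.4 kcal/mol away, inside the margin. B3LYP-D3(BJ)/def2-SVP puts this step's electronic barrier too low: on the same geometries ωB97M-V/def2-TZVP gives 36.4 kcal/mol.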